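A: Start with the drawing, `C[C@:5]1(C(F)F)[CH2:7][O:1][C:2]1=O`. C5 carries a methyl group and a difluoromethyl group. Its ring neighbours are the methylene carbon C7 and the carbonyl carbon C2, and O1 links C7 to C2.

B: How big is the ring?

A: Four atoms: a four-membered lactone.

B: Which bonds can go?

A: There are two opposite pairs. On one path C5-C7 and O1-C2 break, and the pieces are a ketene and formaldehyde: `C[C@@:5]1(C(F)F)[CH2:7][O:1][C:2]1=O>>C[C:5](C(F)F)=[C:2]=O.[CH2:7]=[O:1]`. On the other path C5-C2 and C7-O1 break, and the pieces are an alkene and carbon dioxide: `C[C@:5]1(C(F)F)[CH2:7][O:1][C:2]1=O>>C[C:5](C(F)F)=[CH2:7].O=[C:2]=[O:1]`. The lactones drawn for the two paths are mirror images, but either enantiomer can take either path.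

B: So each ring bond breaks on exactly one path?

A: Yes, and each path takes the ring apart into two molecules. Call them the loss of a ketene and the loss of carbon dioxide.

B: What would one expect from the structures alone?

A: The forecaster reasoned that the choice would rest on how well the fragments would be stabilized as the bonds lengthen. The forecaster thought that carbon dioxide would be an exceptionally stable fragment. The forecaster judged that the ketene would be reactive and poorly stabilized. The forecaster argued that the ketene path would have to break a strong carbon-carbon bond between a quaternary carbon and a methylene. The forecaster expected that this path would gain no stable product to pay for that bond. The forecaster expected that the loss of carbon dioxide would have the lower barrier. The forecaster guessed a figure for the gap as well. For the energies, the level is ωB97M-V/def2-TZVP//B3LYP-D3(BJ)/def2-SVP in the gas phase and the energies are given in electronic energy, unless something else is named; a barrier is counted from the reactant at its lowest located minimum. Now the two barriers. The blind forecast that the loss of carbon dioxide path would have the lower barrier holds: the barrier in electronic energy above the reactant at its lowest located minimum at ωB97M-V/def2-TZVP//B3LYP-D3(BJ)/def2-SVP in the gas phase on the loss of carbon dioxide path, 43.7 kcal/mol, is lower than that on the loss of a ketene path, 65.4 kcal/mol.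

B: And the size of the gap?

A: The blind forecast of 18.0 kcal/mol for the gap by which the loss of carbon dioxide path would lie below the other, both barriers taken in electronic energy above the reactant at its lowest located minimum at ωB97M-V/def2-TZVP//B3LYP-D3(BJ)/def2-SVP in the gas phase, came out 3.7 kcal/mol too small.

B: Where does that leave the pair of paths?

A: The loss of carbon dioxide path is favoured over the loss of a ketene path, of the paths computed, and the barrier in electronic energy above the reactant at its lowest located minimum at ωB97M-V/def2-TZVP//B3LYP-D3(BJ)/def2-SVP in the gas phase of the loss of a ketene path lies 21.7 kcal/mol above that of the loss of carbon dioxide path.

B: What about the separated products?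

A: For those, the reaction energy in electronic energy between the separate, relaxed molecules of the two sides at ωB97M-V/def2-TZVP//B3LYP-D3(BJ)/def2-SVP in the gas phase on the loss of carbon dioxide path, -11.6 kcal/mol, is lower than that on the loss of a ketene path, 38.9 kcal/mol.

B: And the barriers from the method used for the geometries?

A: The barrier in electronic energy above the reactant at its lowest located minimum at B3LYP-D3(BJ)/def2-SVP in the gas phase on the loss of carbon dioxide path, 39.8 kcal/mol, is lower than that on the loss of a ketene path, 61.7 kcal/mol.

B: How far have the ring bonds come at each transition state?

A: For bonds and charges, the bond orders are of Wiberg's kind, in the IAO basis and the charges are IAO charges, at B3LYP-D3(BJ)/def2-SVP. Take the ketene loss: C5-C7 has made 66% of its change in bond order at the transition state of the loss of a ketene path, and O1-C2 has made 66% of its change in bond order. At the transition state of the loss of a ketene path, C5-C7 and O1-C2 are about equally far along, and the transition state of the loss of a ketene path is late.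

B: And the other pair of bonds?

A: There C5-C2 has made 47% of its change in bond order at the transition state of the loss of carbon dioxide path, and C7-O1 has made 71% of its change in bond order. At the transition state of the loss of carbon dioxide path, C5-C2 is less advanced than C7-O1, and the transition state of the loss of carbon dioxide path is central.

B: How is charge spread over the four ring atoms?

A: Start at the carbonyl carbon. The charge on C2 at the transition state of the loss of a ketene path, 0.47 e, is more negative than that at the transition state of the loss of carbon dioxide path, 0.59 e. On the ring oxygen, the charge on O1 at the transition state of the loss of carbon dioxide path, -0.47 e, is more negative than that at the transition state of the loss of a ketene path, -0.42 e. At the carbon bearing the methyl and difluoromethyl groups, the charge on C5 at the transition state of the loss of carbon dioxide path, -0.12 e, is more positive than that at the transition state of the loss of a ketene path, -0.17 e. That leaves the methylene carbon. The charge on C7 at the transition state of the loss of carbon dioxide path, -0.03 e, is more negative than that at the transition state of the loss of a ketene path, 0.12 e.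

B: Does the charge on C7 at the transition state go along with the barrier in this pair?

A: In this pair the lower barrier in electronic energy above the reactant at its lowest located minimum at ωB97M-V/def2-TZVP//B3LYP-D3(BJ)/def2-SVP in the gas phase goes with the more negative charge on C7 at the transition state.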